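`CC(C)/[CH:8]=[S+:4]/[O-:7].O=C(C(F)(F)F)[CH:3]=[CH2:6]`

As drawn, the two reactions share one partner, `CC(C)/[CH:8]=[S+:4]/[O-:7]`, with an isopropyl group on C8, a double bond from C8 to S4, and O7 on S4. The second partner is an alkene whose C6 is a bare methylene end and whose C3 carries an acyl group. That acyl group is the one change in the pair. The trifluoroacetyl member uses `[CH2:6]=[CH:3]C(=O)C(F)(F)F` and the formyl member uses `[CH2:6]=[CH:3]C=O`: the carbonyl carbon bears a trifluoromethyl group in the first and a hydrogen in the second. The changed group stands directly on C3, an atom that gains a bond. Two bonds form, C8-C3 and O7-C6, and the drawn product has a ring of five atoms: C8, S4, O7, C6 and C3.

From these structures the forecaster reasoned that the trifluoromethyl group would draw electron density out of the carbonyl and through conjugation out of C3 and C6. It reasoned that this would lower the accepting orbital of the alkene. The forecaster expected both new bonds to be helped by the stronger acceptor. The forecaster concluded that the trifluoroacetyl member should have the lower barrier. The forecaster judged the size of the gap from the substituent's place one bond removed from the reacting alkene.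

Barriers are counted from the separated molecules; unless something else is named they are given in electronic energy, in the gas phase, at ωB97M-V/def2-TZVP//B3LYP-D3(BJ)/def2-SVP. Each member's transition state is the exo one; the endo paths are not compared here. As to the order of the two barriers, the blind forecast that the trifluoroacetyl member would have the lower barrier holds: the barrier in electronic energy above the separated molecules at ωB97M-V/def2-TZVP//B3LYP-D3(BJ)/def2-SVP in the gas phase for the formyl member, 16.1 kcal/mol, is higher than that for the trifluoroacetyl member, 14.5 kcal/mol. The barrier in electronic energy above the separated molecules at ωB97M-V/def2-TZVP//B3LYP-D3(BJ)/def2-SVP in the gas phase of the trifluoroacetyl member lies 1.6 kcal/mol below that of the formyl member. Now the size of the gap. The blind forecast of 2.0 kcal/mol for the gap by which the trifluoroacetyl member would lie below the other, both barriers taken in electronic energy above the separated molecules at ωB97M-V/def2-TZVP//B3LYP-D3(BJ)/def2-SVP in the gas phase, came out 0.4 kcal/mol too large, which counts as a hit.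

At the transition state, attention goes to C8-C3, the new bond at the atom that carries the changed group, and to O7-C6 at the methylene end. By bond order is meant the Wiberg bond order in the IAO basis, at B3LYP-D3(BJ)/def2-SVP. In the calculation, the transition state is early in both members. The two members are about the same in the mean share of their change in bond order that the two forming bonds have made, the share of its change in bond order that C8-C3 has made and the share of its change in bond order that O7-C6 has made, all at the transition state. Within the trifluoroacetyl member, at the transition state of the trifluoroacetyl member, O7-C6 is further along than C8-C3. For the evenness of the bond changes across the two members, the synchronicity at the transition state of the formyl member, 0.81, is larger than that at the transition state of the trifluoroacetyl member, 0.69. Where the step ends, the calculation has it that the reaction energy in electronic energy between the separate, relaxed molecules of the two sides at ωB97M-V/def2-TZVP//B3LYP-D3(BJ)/def2-SVP in the gas phase for the trifluoroacetyl member, -34.3 kcal/mol, is lower than that for the formyl member, -32.5 kcal/mol. The calculation adds a second pair of barriers: the barrier in electronic energy above the separated molecules at B3LYP-D3(BJ)/def2-SVP in the gas phase for the trifluoroacetyl member, 1.4 kcal/mol, is lower than that for the formyl member, 4.2 kcal/mol.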